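A: The forecaster saw the structures, the bonds that change, the level, the medium and what was asked. It saw no number of the calculation. The reaction is `CC(C)(C)O[C@:4](Oc1ccccc1)([N@H+:11]1C[C@@H](O)[C@@H](O)[C@H]1CCn1cc(-c2ccccc2)nn1)[O-:3].c1[c:9](=[O:10])[nH:8]ccc1>>[C@@H]1([C@H]([C@@H](CCn2cc(-c3ccccc3)nn2)[N:11]([C@:4](Oc2ccccc2)([OH:3])OC(C)(C)C)C1)O)O.c1c[n:8][c:9](cc1)[OH:10]`.

B: Which formal charges does the drawing carry?

A: The substrate has a negative charge on O3 and a positive charge on N11, and both of these atoms are bonded to C4. H11 sits on N11. The pyridone carries H8 on N8, and O10 is double-bonded to C9. On the right of the arrow, the former H8 sits on O3 and the former H11 sits on O10. The bonds O3-H8 and H11-O10 form, while N11-H11 and N8-H8 break. What happens here is a proton relay by way of 2-pyridone which converts a zwitterionic tetrahedral adduct into the neutral one.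

B: What did the forecaster make of those structures?

A: The forecaster reasoned that the reactants should be strongly disfavoured because of their separated charges. It expected neutralisation to release a great deal of energy, even after paying for the tautomerisation of the pyridone. It concluded that the step should be strongly downhill. The forecaster inferred that this driving force should keep the barrier down. It also expected the reactant minimum to be shallow.

B: And the two protons?

A: The forecaster argued that the strongly basic O3 should pull H8 off N8 first. It expected O3-H8 to be almost fully formed at the saddle point, slightly longer than a finished hydroxyl bond. The forecaster reasoned that O10 would then become much more basic and draw H11 from N11. It expected H11 to be only partly transferred, with H11-O10 clearly longer than a normal hydroxyl bond.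

B: Where do the numbers come from?

A: The energies and geometries are those of OrbMol v2 (a neural network potential). On the energies, the zero is the path's first minimum, with gas-phase electronic energy, unless noted; in that minimum the molecules form a single complex.

B: What is the energy balance of the step?

A: The two sides differ by a 0.1 kcal/mol reaction energy, between the minima at either end, with the products together as one complex. At this level and between these minima, the forecast of a strongly downhill step does not hold.

B: And how high is the climb?

A: This step has a barrier of 6.7 kcal/mol. The blind guess of 2.5 kcal/mol for the barrier lies 4.2 kcal/mol under the calculated value. The path was followed from one initial conformer.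

B: What happens at the two nitrogens?

A: The reactant has an N11-H11 length of 1.05 Å at the reactant end of the path and N8-H8 at 1.04 Å at the reactant end of the path. The saddle point has N11-H11 measuring 1.13 Å at the transition state and N8-H8 at 1.39 Å in the transition structure. On the bonding, bond orders are Wiberg's, taken from GFN2-xTB. The saddle point shows N11-H11 with a bond order of 0.64 at the saddle point and N8-H8 with a bond order of 0.32.

B: And C4-O3 and O10-C9?

A: The same structure gives C4-O3 with a bond order of 1.12 and O10-C9 with a bond order of 1.35.

B: Now the two bonds to oxygen that form.

A: Their bond orders are given by O3-H8 with a bond order of 0.54 and H11-O10 with a bond order of 0.25. The product has O3-H8 measuring 1.00 Å at the product end and H11-O10 at 1.00 Å at the end of the path.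

B: And their lengths at the saddle point?

A: The computed structure shows O3-H8 of length 1.13 Å in the transition structure. The forecast of 1.10 Å for O3-H8 is 0.03 Å shorter than the calculated value. The other oxygen has an H11-O10 distance of 1.42 Å at the saddle point. The forecast of 1.40 Å for H11-O10 is 0.02 Å shorter than the calculated value. The potential was trained to match ωB97M-V with def2-TZVPD. The energy of the saddle point was lowered by three tenths of a kcal/mol, a correction fitted to DFT on similar steps.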